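`N#CC[C:3]#[N+:1][S-:2].CC[C:6](C1CC1)=[O:5]`

Which bonds change in this step, and how high is its barrier? C3, the carbon end of the nitrile sulfide, bears a cyanomethyl group, a methylene that carries the cyano group; C6, the carbonyl carbon of the ketone, bears an ethyl group and a cyclopropyl group. The reaction as drawn is `N#CC[C:3]#[N+:1][S-:2].CC[C:6](C1CC1)=[O:5]>>CC[C@@:6]1(C2CC2)[C:3](CC#N)=[N:1][S:2][O:5]1`. The step drawn here, read from left to right, is a 1,3-dipolar cycloaddition of a nitrile sulfide to a carbonyl group. This way round is one of two ways in which these two partners could add; calculation alone does not settle which way such partners take in an experiment. In the nitrile sulfide `N#CC[C:3]#[N+:1][S-:2]`, C3 is triple-bonded to N1, which has a formal positive charge, and N1 is bonded to S2, which has a formal negative charge. The ketone `CC[C:6](=[O:5])C1CC1` has a double bond between C6 and O5. Two bonds form: C3-C6 joins the two carbons, and S2-O5 joins the sulfur to the carbonyl oxygen. C3-N1 drops to a double bond, and C6-O5 drops to a single bond. The product `CC[C@:6]1(C2CC2)[O:5][S:2][N:1]=[C:3]1CC#N` has a new five-membered ring with one sulfur, one oxygen, one nitrogen and two carbons in it. C6 now bears the ethyl group, the cyclopropyl group, O5 and C3, and is a stereocentre. C3 bears the cyanomethyl group, C6 and a double bond to N1. S2 bears N1 and O5, and no atom has a formal charge. Harmonic frequencies, geometries and energies all come from B3LYP-D3(BJ)/def2-SVP; ideal gases, 1 atm each, 298.15 K; both barriers are heights above the separated molecules; throughout this class two molecules meet at the saddle point. To reach a free energy of activation the electronic barrier is corrected for zero-point energy, for thermal enthalpy and, through minus the temperature times its change, for entropy. In electronic energy the barrier is 15.1 kcal/mol, in free energy 30.2 kcal/mol: this step's correction comes to +15.1 kcal/mol. By itself the entropy term is +14.7 kcal/mol: two molecules that moved freely are one unit at the saddle point, and that motion is now vibration. Over 52 counted steps of the class: a median correction of +13.8 kcal/mol, +12.3 kcal/mol to +15.1 kcal/mol for four in five; this step's correction lies at the upper end of that range. The class's lesson for a further step: electronic barrier plus 13.8 kcal/mol for the barrier in free energy; a margin of 1.5 kcal/mol covered at least four in five counted steps. 15.1 kcal/mol plus 13.8 kcal/mol makes 28.9 kcal/mol; computed: 30.2 kcal/mol; the gap, 1.3 kcal/mol, lies inside the margin.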